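In `CC(C)c1ccc([N:9]2[CH2:1][C:6]2(C#N)C#N)cc1>>CC(C)c1ccc([N+:9](=[CH2:1])[C-:6](C#N)C#N)cc1` the bond that has to break is C6-C1, and no new bond has to be made between atoms that were apart. N9-C1 rises to a double bond. The three-membered ring of N9, C1 and C6 is gone on the right-hand side, where N9 carries a formal plus charge and C6 a formal minus charge. C6 keeps both cyano groups, and N9 keeps its aryl ring with the isopropyl group in the para position. The step drawn here, read from left to right, is a ring opening of an aziridine to an azomethine ylide.

Anyone planning to use this step has plain questions. How high is the barrier to opening the ring? Does the step cost energy overall or give some back? And how far do these two numbers differ from level to level, for this one saddle point?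

The level is B3LYP-D3(BJ)/def2-SVP in the gas phase and the energies are given in electronic energy, unless something else is named; a barrier is counted from the reactant at its lowest located minimum. The saddle point and the minima on both sides were optimised at B3LYP-D3(BJ)/def2-SVP, and each further level below is a single point on those geometries. Opening the ring takes a 24.1 kcal/mol barrier in electronic energy above the reactant at its lowest located minimum at B3LYP-D3(BJ)/def2-SVP in the gas phase. For the whole step the calculation finds a reaction energy in electronic energy between the separate, relaxed molecules of the two sides at B3LYP-D3(BJ)/def2-SVP in the gas phase that comes to -2.2 kcal/mol.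

Now swap the basis set and keep the rest of the name. The ring opening then takes a 25.7 kcal/mol barrier in electronic energy above the reactant at its lowest located minimum at B3LYP-D3(BJ)/6-31G(d)//B3LYP-D3(BJ)/def2-SVP in the gas phase. The two sides of the step stand apart by a reaction energy in electronic energy between the separate, relaxed molecules of the two sides at B3LYP-D3(BJ)/6-31G(d)//B3LYP-D3(BJ)/def2-SVP in the gas phase that comes to -0.8 kcal/mol. Going from B3LYP-D3(BJ)/def2-SVP to B3LYP-D3(BJ)/6-31G(d)//B3LYP-D3(BJ)/def2-SVP, in electronic energy in the gas phase, raises the barrier, counted from the reactant at its lowest located minimum, by 1.5 kcal/mol.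

The next pair of levels carries another functional name, with two basis sets, and the smaller-looking name can wait. Taking M06-2X/6-311+G(d,p) in hand, the same saddle point sits at a 32.0 kcal/mol barrier in electronic energy above the reactant at its lowest located minimum at M06-2X/6-311+G(d,p)//B3LYP-D3(BJ)/def2-SVP in the gas phase. The overall step comes out with a reaction energy in electronic energy between the separate, relaxed molecules of the two sides at M06-2X/6-311+G(d,p)//B3LYP-D3(BJ)/def2-SVP in the gas phase that comes to 5.6 kcal/mol. Going from B3LYP-D3(BJ)/def2-SVP to M06-2X/6-311+G(d,p)//B3LYP-D3(BJ)/def2-SVP, in electronic energy in the gas phase, raises the barrier, counted from the reactant at its lowest located minimum, by 7.8 kcal/mol. Its partner in the pair brings a 32.8 kcal/mol barrier in electronic energy above the reactant at its lowest located minimum at M06-2X/6-31G(d)//B3LYP-D3(BJ)/def2-SVP in the gas phase. For the overall step it brings a reaction energy in electronic energy between the separate, relaxed molecules of the two sides at M06-2X/6-31G(d)//B3LYP-D3(BJ)/def2-SVP in the gas phase that comes to 7.2 kcal/mol. Going from B3LYP-D3(BJ)/def2-SVP to M06-2X/6-31G(d)//B3LYP-D3(BJ)/def2-SVP, in electronic energy in the gas phase, raises the barrier, counted from the reactant at its lowest located minimum, by 8.7 kcal/mol.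

The last pair of levels carries a third functional name, again with two basis sets. Ring opening here means a 30.2 kcal/mol barrier in electronic energy above the reactant at its lowest located minimum at ωB97X-D/6-311+G(d,p)//B3LYP-D3(BJ)/def2-SVP in the gas phase. Across the step there is a reaction energy in electronic energy between the separate, relaxed molecules of the two sides at ωB97X-D/6-311+G(d,p)//B3LYP-D3(BJ)/def2-SVP in the gas phase that comes to 4.3 kcal/mol. Going from B3LYP-D3(BJ)/def2-SVP to ωB97X-D/6-311+G(d,p)//B3LYP-D3(BJ)/def2-SVP, in electronic energy in the gas phase, raises the barrier, counted from the reactant at its lowest located minimum, by 6.1 kcal/mol. With the triple-zeta basis set in the final level, the saddle point stands at a 30.4 kcal/mol barrier in electronic energy above the reactant at its lowest located minimum at ωB97X-D/def2-TZVP//B3LYP-D3(BJ)/def2-SVP in the gas phase. The step as a whole shows a reaction energy in electronic energy between the separate, relaxed molecules of the two sides at ωB97X-D/def2-TZVP//B3LYP-D3(BJ)/def2-SVP in the gas phase that comes to 4.1 kcal/mol. Going from B3LYP-D3(BJ)/def2-SVP to ωB97X-D/def2-TZVP//B3LYP-D3(BJ)/def2-SVP, in electronic energy in the gas phase, raises the barrier, counted from the reactant at its lowest located minimum, by 6.3 kcal/mol.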